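Two bonds have to be made in `C=C/[CH:9]=[N+:1](\C)[CH2-:8].COC[CH:3]=[CH2:5]>>C=C[C@@H:9]1[N:1](C)[CH2:8][CH2:5][C@@H:3]1COC`: C9-C3 and C8-C5. On the drawing alone, C9-N1 drops to a single bond, and C3-C5 drops to a single bond. The step drawn here, read from left to right, is a 1,3-dipolar cycloaddition of an azomethine ylide to an alkene.

Check the partners atom by atom, and trust nothing that the drawing does not show. The azomethine ylide `C=C/[CH:9]=[N+:1](/[CH2-:8])C` has three atoms in its reacting chain: C9, N1 and C8. N1 carries a methyl group and the formal positive charge; C8 is a methylene end with the formal negative charge; C9 bears a vinyl group and one hydrogen. The alkene `[CH2:5]=[CH:3]COC` offers two carbons: C3, which bears the methoxymethyl group, and C5, a terminal methylene. The drawing joins C9 to C3 and C8 to C5, so the carbon with the methoxymethyl group ends up bonded to the carbon with the vinyl group. The product as drawn holds a ring of five atoms, one nitrogen and four carbons. Walk round it to be sure: N1, C8, C5, C3, C9, and back to N1. The vinyl group stays on C9, the methoxymethyl group stays on C3, and the methyl group stays on N1; all three stand outside the ring. The formal charges on N1 and C8 are gone in the product. The transition state on this path is the endo one, with the methoxymethyl group as the reference group, and its reacting atoms form a ring of five atoms.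

Distances, energies and the place of the transition state stay open. A sceptic fixes the terms for them beforehand. Unless something else is named, an energy here is an electronic energy at B3LYP-D3(BJ)/def2-SVP in the gas phase and a barrier is counted from the complex of the two partners. By bond order is meant the Wiberg bond order in the IAO basis, by charge the IAO charge.

What separates C9 from C3, and C8 from C5, on the climb? In the calculation, once 26% of the stretch of the path in which the bonds change lies behind, the electronic energy at B3LYP-D3(BJ)/def2-SVP in the gas phase has come to 3.6 kcal/mol above the complex of the two partners; C9-C3 measures 2.64 Å (bond order 0.16), C8-C5 measures 2.41 Å (0.24).

Where does the transition state lie? By the calculation, the transition state is reached at 33% of the stretch of the path in which the bonds change.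

How high does that saddle point stand? That saddle point carries a 4.0 kcal/mol barrier above the complex of the two partners, in electronic energy at B3LYP-D3(BJ)/def2-SVP in the gas phase. At a second level the same saddle point carries a 5.6 kcal/mol barrier above the complex of the two partners, in electronic energy at ωB97M-V/def2-TZVP//B3LYP-D3(BJ)/def2-SVP in the gas phase.

How much of their change in bond order have C9-C3 and C8-C5 made at that saddle point? The two forming bonds have made 25% of their change in bond order at the transition state, on average: by that measure (under 40% early, over 60% late) it is early; where it lies on the way, in per cent of the stretch, is another measure. Along the path the bonds change in one stage.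

What do C9-C3 and C8-C5 show on the other side of the saddle point? On the computed path, once 77% of the stretch of the path in which the bonds change lies behind, the electronic energy at B3LYP-D3(BJ)/def2-SVP in the gas phase has come to 21.0 kcal/mol below the complex of the two partners; C9-C3 measures 2.12 Å (bond order 0.66), C8-C5 measures 1.68 Å (0.90).

The point at 77% of that stretch is not the path's end: its energy stands 26.5 kcal/mol above the minimum at the product end of the path. The calculation gives a -47.5 kcal/mol reaction energy between the minima at the two ends of the path, in electronic energy at B3LYP-D3(BJ)/def2-SVP in the gas phase. For steps of this kind the more reliable ωB97M-V/def2-TZVP puts the reaction energy about 9 kcal/mol lower than B3LYP-D3(BJ)/def2-SVP does, which would make it about -56 kcal/mol for this step.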